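`C[C:6]1=[CH:7][C@@H:3](c2ccncc2)[O:1]1>>C[C:6](/[CH:7]=[CH:3]/c1ccncc1)=[O:1]`

`C[Si](C)(C)C[C@H:3]1[CH:7]=[C:6](C)[O:1]1>>C[Si](C)(C)C/[CH:3]=[CH:7]/[C:6](C)=[O:1]`

Each of the two reactions drawn here, read from left to right, is a four-electron ring opening of a 2H-oxete.

In both the 4-pyridyl member and the (trimethylsilyl)methyl member, the reactant holds the same four-membered ring of O1, C3, C7 and C6, with O1 joined to both C3 and C6. Within that ring C6 and C7 are joined by a double bond, a methyl group stands on C6, and C7 carries one hydrogen. C3 is the saturated ring carbon, with one hydrogen and one other substituent. The ring opens at O1-C3, which breaks; no bond forms between atoms that were apart. O1-C6 rises to a double bond, C7-C3 rises to a double bond, and C6-C7 drops to a single bond. The one group that is changed stands on C3, an atom of the breaking bond. In the 4-pyridyl member it is a pyridine ring, joined to C3 through the ring carbon opposite the ring nitrogen. In the (trimethylsilyl)methyl member it is a methylene carbon bearing a trimethylsilyl group, so the silicon is two bonds from C3. Each product is an open-chain methyl ketone: O1 is the carbonyl oxygen on C6, and the C7-C3 double bond is drawn trans, with C6 and the changed group on opposite sides.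

The zero of both barriers is the reactant at its lowest located minimum; which barrier is the lower is said only for gaps over 1.0 kcal/mol; the level and the medium stay the same throughout: B3LYP-D3(BJ)/def2-SVP, in the gas phase; one set of geometries, from B3LYP-D3(BJ)/def2-SVP, serves both kinds of energy, and the harmonic frequencies come from there too; a free energy here means 298.15 K and an ideal gas at 1 atm for every molecule. In electronic energy, the 4-pyridyl member has a barrier of 19.9 kcal/mol and the (trimethylsilyl)methyl member one of 16.0 kcal/mol, a gap of 3.9 kcal/mol with the (trimethylsilyl)methyl member as the lower. The 4-pyridyl member comes to a barrier of 18.6 kcal/mol in free energy, the (trimethylsilyl)methyl member to one of 14.6 kcal/mol; between the two lies a gap of 4.0 kcal/mol, the (trimethylsilyl)methyl member being the lower. Going from electronic energy to free energy, the barrier of the 4-pyridyl member moves by -1.3 kcal/mol, that of the (trimethylsilyl)methyl member by -1.4 kcal/mol; the (trimethylsilyl)methyl member's barrier less the 4-pyridyl member's makes a gap of -3.9 kcal/mol before the change and of -4.0 kcal/mol after, a move of 0.1 kcal/mol. Among 368 counted pairs that 264 reactions of the class form, by size, the median move is 1.9 kcal/mol for a barrier and 0.4 kcal/mol for a gap, and eight gaps of ten move by 1.0 kcal/mol or less; counted over the 296 pairs whose gap is called in electronic energy: the same order in free energy in 282, the other order in none, too close to call in 14; the count holds this pair too. If a further pair of this class is in question, take the gap in electronic energy as the estimate of the gap in free energy, usually to within 1.0 kcal/mol; a single barrier is another matter: its median move, 1.9 kcal/mol, is at least twice the gap's, 0.4 kcal/mol; what is counted is how the change of the kind of energy carries through a pair, not the error of the harmonic treatment. For this pair the gap's move is 0.1 kcal/mol: within the 1.0 kcal/mol of eight in ten; the pair's order holds: the (trimethylsilyl)methyl member has the lower barrier in electronic energy and in free energy.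

How often such an estimate holds was counted on some computed cases of the class; for further cases it may hold less often.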